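`C[O:2][N:9](O)[CH:1](C)[CH3:8]`

Notes on one step, starting from the drawing. N9 carries three groups: the hydroxyl, the methoxy oxygen O2 and C1. C1 in turn carries a hydrogen, a plain methyl and the methyl carbon C8. The reaction as drawn is `C[O:2][N:9](O)[CH:1](C)[CH3:8]>>C[O:2][C@@H:1](C)[N:9](O)[CH3:8]`. Comparing the two sides, C8 ends up on N9 and O2 ends up on C1, while the hydroxyl and the plain methyl stay where they were. C8-N9 and C1-O2 form; C1-C8 and N9-O2 break. The reacting atoms make a ring of four atoms at the transition state.

The forecaster pictured a double shift through a single saddle point. The forecaster judged N9-O2 to be weak and polar and expected it to stretch first. To the forecaster C1-C8 was strong and nonpolar, so its rupture should lag. Growing positive character at N9 should then draw on C1-C8. The forecaster concluded that this early stretch and the late carbon shift would look like two distinct stages of motion. The forecaster pictured the transition state sitting centrally between the two ends. The forecaster expected a barrier above ordinary pericyclic values for a neutral unassisted molecule.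

Now the path itself, from the reactant end. The level is B3LYP-D3(BJ)/def2-SVP in the gas phase and the energies are given in electronic energy, unless something else is named; a barrier is counted from the minimum at the reactant end of the path. Bond orders are Wiberg bond orders in the IAO basis. The bonds to watch are C1-C8 and N9-O2, and in the calculation at 4% of the stretch of the path in which the bonds change the electronic energy at B3LYP-D3(BJ)/def2-SVP in the gas phase is 21.0 kcal/mol above the minimum at the reactant end of the path, with C8-N9 at 2.43 Å (bond order 0.01), C1-O2 at 2.41 Å (0.01), C1-C8 at 1.54 Å (0.99), N9-O2 at 1.75 Å (0.77).

Where does the transition state lie? The transition state comes at 56% of the stretch of the path in which the bonds change. For C1, C8, N9 and O2 in their ring, at 56% of the stretch of the path in which the bonds change the electronic energy at B3LYP-D3(BJ)/def2-SVP in the gas phase is 86.7 kcal/mol above the minimum at the reactant end of the path, with C8-N9 at 2.19 Å (bond order 0.30), C1-O2 at 2.04 Å (0.26), C1-C8 at 2.10 Å (0.36), N9-O2 at 2.17 Å (0.25). On where the saddle point sits, the blind forecast that the transition state would be central holds: the four forming and breaking bonds have made 50% of their change in bond order at the transition state, on average: by that measure (under 40% early, over 60% late) it is central; where it lies on the way, in per cent of the stretch, is another measure.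

Do the bonds change together or one after the other? Along the path C1-O2 lags behind N9-O2. Where along the stretch does each breaking bond pass its midpoint? N9-O2 reaches half of its change at 39% of the stretch of the path in which the bonds change, and C1-C8 reaches half of its change at 50% of that stretch. And the two forming bonds? C8-N9 reaches half of its change at 65% of that stretch, and C1-O2 reaches half of its change at 66% of that stretch. For the two breaking bonds, the blind forecast that N9-O2 would change before C1-C8 along the path has the numbers leaning for it: they put N9-O2 ahead, though not by enough on every measure for a firm call. The forecast that the path would run in two stages does not hold: the path has a single stage.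

How high is the climb? One answer is a barrier in electronic energy above the minimum at the reactant end of the path at ωB97M-V/def2-TZVP//B3LYP-D3(BJ)/def2-SVP in the gas phase that comes to 94.4 kcal/mol. Beside it stands a barrier in electronic energy above the minimum at the reactant end of the path at B3LYP-D3(BJ)/def2-SVP in the gas phase that comes to 86.7 kcal/mol. The blind forecast of 55.0 kcal/mol for the barrier in electronic energy above the minimum at the reactant end of the path at B3LYP-D3(BJ)/def2-SVP in the gas phase lies 31.7 kcal/mol under the calculated value.

The point at 56% of the stretch of the path in which the bonds change is not the path's end: its energy stands 105.9 kcal/mol above the minimum at the product end of the path. The calculation gives a reaction energy of -19.2 kcal/mol in electronic energy between the minima at the two ends of the path at B3LYP-D3(BJ)/def2-SVP in the gas phase.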